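`C[C@@H:4]1[O:2][CH:9]=[C:3]1c1ccoc1`

The bonds to watch are O2-C4, O2-C9, C3-C4 and C9-C3, all of them in the four-membered ring on the left of this reaction: `C[C@@H:4]1[O:2][CH:9]=[C:3]1c1ccoc1>>C/[CH:4]=[C:3](/c1ccoc1)[CH:9]=[O:2]`. The step drawn here, read from left to right, is a four-electron ring opening of a 2H-oxete. The starting molecule has one oxygen and three carbons in its ring, joined in the order C3, C4, O2, C9 and back to C3. C4 is the saturated ring carbon: it carries a methyl group and one hydrogen, it is bonded to O2 and C3, and it is a stereocentre as drawn. C9 carries one hydrogen, is bonded to O2, and is joined to C3 by the ring's double bond. O2 stands between C4 and C9 as an enol ether oxygen. C3 carries no hydrogen; its substituent outside the ring is a furan ring, attached through the furan carbon one atom removed from the furan oxygen. O2-C4 breaks, and the four-membered ring opens. O2-C9 rises to a double bond. C3-C4 rises to a double bond. C9-C3 drops to a single bond. What is new in the product is an aldehyde group at C9 and an alkene between C3 and C4. C3 now bears the furan ring and the aldehyde carbon, and C4 bears the methyl group and its hydrogen, with the stereocentre gone. As drawn, the methyl group stands on the same side of the new alkene as C9. The furan ring is drawn unchanged on both sides. Electronic energies in the gas phase, barriers from the reactant at its lowest located minimum; both levels on geometries from B3LYP-D3(BJ)/def2-SVP. Between B3LYP/def2-SVP and B3LYP-D3(BJ)/def2-SVP this step's barrier moves by -0.7 kcal/mol: from 30.1 kcal/mol to 29.4 kcal/mol. Of its class 206 steps are computed alike: for them that move has a median of -0.5 kcal/mol, and eight of ten lie between -0.9 kcal/mol and 0.0 kcal/mol: this step lies inside that span. The class's median move, -0.5 kcal/mol, is small: what counts on a next step of this class computed alike is the allowance: the barrier at B3LYP/def2-SVP with the median added came within 0.5 kcal/mol of the barrier at B3LYP-D3(BJ)/def2-SVP in eight of ten or more of these steps. For this step too the sum came within the allowance: 29.6 kcal/mol, 0.2 kcal/mol from its barrier at B3LYP-D3(BJ)/def2-SVP.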